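`C[N+:6](C)([O-:4])[CH2:1][C:3]#[C:7]Cc1ccccc1`

C7-O4 has to form and C1-N6 has to break in `C[N+:6](C)([O-:4])[CH2:1][C:3]#[C:7]Cc1ccccc1>>C[N:6](C)[O:4][C:7](Cc1ccccc1)=[C:3]=[CH2:1]`. As drawn, from left to right, this step is a [2,3] shift of propargylamine N-oxides to O-allenyl hydroxylamines. I take stock of the atoms. O4 sits on N6 and carries the formal negative charge. N6 carries the formal positive charge and two methyl groups. C1 is a methylene joined to N6 and to C3. C3 and C7 share the triple bond. C7 holds the benzyl group. On the right, O4 keeps N6 and has gained C7 as a partner. N6 is neutral there, and so is O4. C3-C1 rises to a double bond. C7-C3 is triple on the left and double on the right.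

I write my questions down. Which of the two bonds has come further at the saddle point? Where does that point lie between the two ends? How high is it, and where does the step end?

I need one convention now: by bond order is meant the Wiberg bond order in the IAO basis, by charge the IAO charge, at B3LYP-D3(BJ)/def2-SVP. I mark the ends of the path: C1-N6 measuring 1.54 Å at the reactant end of the path and C7-O4 measuring 1.37 Å at the product end of the path. Now the saddle point. The optimised structure has C7-O4 at 2.13 Å and C1-N6 at 2.04 Å at the transition state. It carries a C7-O4 bond order of 0.27 and a C1-N6 bond order of 0.43. I turn those into progress. C7-O4 has covered 26% of the way to its product bond order, and C1-N6 has covered 51% of the way to its product bond order. That settles my first question: at the transition state, C1-N6 is further along than C7-O4. The carbon chain takes part as well, with a C3-C1 bond order of 1.38 at the transition state and a C7-C3 bond order of 2.41. Now the position on the path. On average the two forming and breaking bonds stand at 39% of their change in bond order, and the transition state is early.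

Is this a true saddle point? The structure has a single imaginary frequency of 158i cm-1. Which bond carries that motion? C7-O4 makes up 79% of the stretching of the two forming and breaking bonds in the imaginary mode.

The formal charges sit on O4 and N6. What do the computed charges do on the way to the saddle point? O4 holds a charge of -0.70 e on O4 at the reactant end of the path and a charge of -0.50 e on O4 at the transition state. N6 holds a charge of 0.29 e on N6 at the reactant end of the path and a charge of 0.18 e on N6 at the transition state.

Now the height. Unless something else is named, an energy here is a free energy (harmonic, 1 atm) at ωB97M-V/def2-TZVP on geometries from B3LYP-D3(BJ)/def2-SVP in the gas phase and a barrier is counted from the minimum at the reactant end of the path. The calculation gives a barrier of 20.2 kcal/mol at ωB97M-V/def2-TZVP//B3LYP-D3(BJ)/def2-SVP in the gas phase, in free energy (harmonic, 1 atm), above the minimum at the reactant end of the path. One thing remains, the far end of the step. It closes with a reaction energy of -17.7 kcal/mol at ωB97M-V/def2-TZVP//B3LYP-D3(BJ)/def2-SVP in the gas phase, in free energy (harmonic, 1 atm), between the minima at the two ends of the path.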